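On seeing the structures, a forecaster would first ask which atoms must move and how many bonds one event can carry. The structures are these: `Clc1cc[c:6]([B:2]2OCCO2)cc1.C[C:4](=[O:3])[OH:5]>>Clc1cc[cH:6]cc1.C[C:4]([O:3][B:2]1OCCO1)=[O:5]`.

The step drawn here, read from left to right, is a protonolysis of a carbon-boron bond by a carboxylic acid through a six-membered ring.

Partner A is `Clc1cc[c:6]([B:2]2OCCO2)cc1`, which bears B2 and C6, and partner B is `C[C:4](=[O:3])[OH:5]`, which bears O3, C4, O5 and H5.

What can be read off the drawing comes before any estimate. Partner A holds boron in a five-membered ring with two oxygens, and B2 is joined to C6 of a benzene ring whose chlorine stands para to C6. Partner B is a carboxylic acid: C4 carries a methyl group, O3 as its carbonyl oxygen, and O5 with H5. B2-O3 forms and C6-H5 forms, while B2-C6 breaks and H5-O5 breaks. In the drawn product, C4-O3 drops to a single bond and O5-C4 rises to a double bond.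

How would all of this be arranged? The forecaster reasoned that one cyclic transition state of six atoms would carry every change. How hard should the step be? The forecaster argued that C6 would be a poor proton acceptor, and it reasoned that proton transfer to such a carbon should be intrinsically slow. The forecaster guessed a figure for the barrier from that slowness. What about the boron? The forecaster reasoned that the two ring oxygens would leave B2 a weaker Lewis acid, but that O3 could still coordinate. The forecaster judged that bonding of O3 to B2 would run ahead of the proton transfer, so the new bond should already be short at the transition state. H5 was thought to stand roughly midway between O5 and C6. The forecaster concluded that the transition state would be central, since coordination at boron should be advanced and the cleavage and the proton's arrival should be partly done.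

Each of these claims needs its own number, so the geometry comes first. Is there a single event at all? The calculation locates a saddle point with a single imaginary frequency of 1100i cm-1. Along the path the bonds change in one stage.

What is the contact between boron and O3 like? The optimised structures have a B2-O3 distance of 1.38 Å at the product end of the path and a B2-O3 distance of 1.53 Å at the transition state. The forecast of 1.72 Å for B2-O3 came out 0.19 Å too long.

The acid's own bond needs the same test. Its path runs from an H5-O5 distance of 0.98 Å at the reactant end of the path to an H5-O5 distance of 1.29 Å at the transition state. The forecast of 1.28 Å for H5-O5 came out 0.01 Å too short, which counts as a hit.

The two bonds at the ring carbon remain to be examined, and the saddle point gives a C6-H5 distance of 1.33 Å and a B2-C6 distance of 1.76 Å.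

Which atoms carry the motion across the saddle point? Of the stretching of the four forming and breaking bonds in the imaginary mode, C6-H5 makes up 49%, and of the stretching of the four forming and breaking bonds in the imaginary mode, H5-O5 makes up 49%. For the boron bonds, of the stretching of the four forming and breaking bonds in the imaginary mode, B2-O3 makes up 0%, and of the stretching of the four forming and breaking bonds in the imaginary mode, B2-C6 makes up 1%.

Lengths alone leave open how far each change has gone, so a second measure is needed. By bond order is meant the Wiberg bond order in the IAO basis, by charge the IAO charge, at B3LYP-D3(BJ)/def2-SVP. Around C4, the calculation has a bond order of 1.49 for O5-C4 at the transition state and a bond order of 1.32 for C4-O3. For the bonds at boron's oxygen and at the acid's hydrogen, B2-O3 stands at 70% of its change in bond order, and H5-O5 stands at 54% of its change in bond order. At the ring carbon, C6-H5 stands at 42% of its change in bond order, and B2-C6 stands at 36% of its change in bond order. On average the four forming and breaking bonds stand at 50% of their change in bond order. The blind forecast that the transition state would be central holds: this is a central transition state.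

What remains is the cost of reaching this structure. Unless something else is named, an energy here is an electronic energy with zero-point energy at ωB97M-V/def2-TZVP on geometries from B3LYP-D3(BJ)/def2-SVP in the gas phase, and a barrier is counted from the complex of the two partners. Bending the two molecules into this shape has its price: the electronic distortion energy of partner A at B3LYP-D3(BJ)/def2-SVP in the gas phase, 48.6 kcal/mol, is larger than that of partner B, 38.3 kcal/mol. Opposite that price stands an electronic interaction energy of -71.6 kcal/mol between the two distorted partners at the transition state at B3LYP-D3(BJ)/def2-SVP in the gas phase. The step as a whole comes with a -14.2 kcal/mol reaction energy in electronic energy with zero-point energy between the minima at the two ends of the path at ωB97M-V/def2-TZVP//B3LYP-D3(BJ)/def2-SVP in the gas phase. How high is the pass itself? One figure is a barrier in electronic energy above the separated molecules at B3LYP-D3(BJ)/def2-SVP in the gas phase that comes to 15.2 kcal/mol. The figure that answers the question is a barrier in electronic energy with zero-point energy above the complex of the two partners at ωB97M-V/def2-TZVP//B3LYP-D3(BJ)/def2-SVP in the gas phase that comes to 25.7 kcal/mol. The blind forecast of 31.0 kcal/mol for the barrier in electronic energy with zero-point energy above the complex of the two partners at ωB97M-V/def2-TZVP//B3LYP-D3(BJ)/def2-SVP in the gas phase came out 5.3 kcal/mol too high.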